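The step `C[C@:1]1(CO)[O:4][CH2:7]1>>C[C@H:1](CO)[O+:4]=[CH-:7]` has to make one bond, C1-H7, and to break two, C7-H7 and C1-C7. A fourth bond changes as well: C7-O4, a single bond on the left of the arrow, rises to a double bond on the right. In `C[C@@:1]1(CO)[CH2:7][O:4]1`, C1, O4 and C7 make up a three-membered ring, and C1 carries a methyl group and a hydroxymethyl group. C7 carries two hydrogens, one of them H7, and C1 carries none. The reactant bears no formal charge. C1-C7 is a bond of that ring, so the ring opens. In `[CH-:7]=[O+:4][C@H:1](C)CO`, C1 holds the former H7, the methyl group, the hydroxymethyl group and O4. C7 is held to the rest of the molecule through O4 alone and keeps one hydrogen. O4 bears a formal positive charge and C7 a formal negative charge. H7 therefore passes from one end of the broken ring bond to the other.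

The saddle point of this step and the minima on both sides were optimised at B3LYP-D3(BJ)/def2-SVP, in the gas phase. The other three levels, B3LYP/def2-SVP, M06-2X/def2-TZVP and ωB97M-V/def2-TZVP, are single points on those geometries. How high is the barrier to this hydrogen shift? How far does it differ from level to level, and in which direction? How high does the open-chain structure lie at each level?

Energies are given in electronic energy at B3LYP-D3(BJ)/def2-SVP in the gas phase, unless something else is named, and a barrier is counted from the minimum at the reactant end of the path. The shifts come before the barriers, each counted from the geometry's own level. The single point with the same basis set comes first: going from B3LYP-D3(BJ)/def2-SVP to B3LYP/def2-SVP//B3LYP-D3(BJ)/def2-SVP, in electronic energy in the gas phase, moves the barrier, counted from the minimum at the reactant end of the path, by 0.4 kcal/mol, which counts as about the same. Next in line, going from B3LYP-D3(BJ)/def2-SVP to M06-2X/def2-TZVP//B3LYP-D3(BJ)/def2-SVP, in electronic energy in the gas phase, lowers the barrier, counted from the minimum at the reactant end of the path, by 1.1 kcal/mol. For the remaining level, going from B3LYP-D3(BJ)/def2-SVP to ωB97M-V/def2-TZVP//B3LYP-D3(BJ)/def2-SVP, in electronic energy in the gas phase, lowers the barrier, counted from the minimum at the reactant end of the path, by 2.6 kcal/mol.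

What, then, are the barriers themselves? In the same order of levels, on the geometries optimised at B3LYP-D3(BJ)/def2-SVP, the saddle point's and those of the minima on both sides, the barrier in electronic energy above the minimum at the reactant end of the path in the gas phase comes to 81.6 kcal/mol at B3LYP-D3(BJ)/def2-SVP, 82.0 kcal/mol at B3LYP/def2-SVP, 80.5 kcal/mol at M06-2X/def2-TZVP and 79.0 kcal/mol at ωB97M-V/def2-TZVP.

Now the reaction energies, in the same order of levels. The geometry's own level comes first, with a reaction energy in electronic energy between the minima at the two ends of the path at B3LYP-D3(BJ)/def2-SVP in the gas phase that comes to 48.9 kcal/mol. Next stands a reaction energy in electronic energy between the minima at the two ends of the path at B3LYP/def2-SVP//B3LYP-D3(BJ)/def2-SVP in the gas phase that comes to 48.9 kcal/mol. The third level has a reaction energy in electronic energy between the minima at the two ends of the path at M06-2X/def2-TZVP//B3LYP-D3(BJ)/def2-SVP in the gas phase that comes to 51.0 kcal/mol. The fourth level has a reaction energy in electronic energy between the minima at the two ends of the path at ωB97M-V/def2-TZVP//B3LYP-D3(BJ)/def2-SVP in the gas phase that comes to 48.3 kcal/mol.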